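The question is which bonds change in the step `c1(c(c(c(F)c[c:6]1)C(=O)c1sc(cc1)-c1cc(Cl)c(c(c1)Cl)OC)Cl)OC[CH:9]=[CH2:2]>>c1c(-c2sc(C(c3c(Cl)c4OC[C@@H:9]([c:6]4cc3F)[CH2:2])=O)cc2)cc(Cl)c(c1Cl)OC`, how long the forming bond is at the transition state, and how high the barrier is.

C6 is the radical carbon of the benzene ring. One neighbour of C6 bears a hydrogen and the other bears the allyloxy group, with a chlorine on the next ring carbon. The fluorine and the ketone stand on ring atoms that are not next to C6. C9 is the inner carbon of the allyl double bond, with one hydrogen and the methylene group on the ether oxygen. C2 is the terminal methylene carbon.

C9-C6 forms, and C2-C9 falls to a single bond. In the product the unpaired electron sits on C2, outside the new ring. As drawn, the step is a closure of a five-membered ring by an aryl radical at an allyl group.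

The forecaster reasoned that the addition should release much energy, since a carbon-carbon sigma bond would replace the weak alkene pi bond. It reasoned that the transition state should therefore come early. The forecaster judged that the barrier should come mainly from swinging the vinyl group towards C6 and from closing the ring. It expected an early transition state to have a long forming bond.

How far apart are the two reacting carbons? The computation finds C9-C6 of length 2.33 Å at the saddle, against C9-C6 measuring 1.52 Å at the path's product end. The alkene bond appears as C2-C9 measuring 1.32 Å at the reactant end of the path, C2-C9 measuring 1.34 Å in the transition structure and C2-C9 measuring 1.48 Å at the path's end. On the forming bond: the blind forecast of 2.29 Å for C9-C6 at the saddle point ended up 0.04 Å too short.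

The origin of both energies and geometries is OrbMol v2, a neural network potential. On energies, counting starts at the reactant-side minimum, with gas-phase electronic energy. This step has a barrier that comes to 2.0 kcal/mol. The blind forecast of 6.0 kcal/mol for the barrier came out 4.0 kcal/mol too high. Finally, the balance of the step is a reaction energy of -34.4 kcal/mol from start to end of the path. One initial conformer underlies the barrier. The potential imitates ωB97M-V with def2-TZVPD.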